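Two bonds have to be made in `COC(=O)[N-:4][N+:3](C)=[CH2:1].CC(=O)N[CH:9]=[CH2:6]>>COC(=O)[N:4]1[N:3](C)[CH2:1][C@@H:9](NC(C)=O)[CH2:6]1`: C1-C9 forms and N4-C6 forms. As drawn, C1-N3 drops to a single bond, and C9-C6 drops to a single bond. As drawn, from left to right, this step is a 1,3-dipolar cycloaddition of an azomethine imine to an alkene.

In the molecule with the charges, C1 is a methylene end joined to N3, which carries a methyl group and the formal positive charge. Its neighbour N4 carries the formal negative charge and a methoxycarbonyl group. In the alkene, C9 bears the acetamido group and C6 is the methylene end. C1 ends up joined to C9 and N4 to C6, so the product holds a five-membered ring of N3, N4, C6, C9 and C1.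

The saddle point between these two sides was optimised at B3LYP-D3(BJ)/def2-SVP in the gas phase, as were the minima on both sides, and it has the exo shape. Every other level named here is a single point on those optimised structures. How high is the barrier at the level of the optimisation? How far does the number differ at each of the other levels? And what becomes of the reaction energy? Here the level is B3LYP-D3(BJ)/def2-SVP in the gas phase, energies are told in electronic energy and a barrier is measured from the separated molecules, save where something else is named.

The shifts come first, with the levels taken by name, one functional after another and one basis set after another. For the first of the five single-point levels, with B3LYP-D3(BJ)/def2-SVP as the reference, B3LYP/6-31G(d)//B3LYP-D3(BJ)/def2-SVP gives a barrier, counted from the separated molecules, that is 8.9 kcal/mol higher, in electronic energy in the gas phase. The second carries the name of the reference with another basis set: with B3LYP-D3(BJ)/def2-SVP as the reference, B3LYP-D3(BJ)/def2-TZVP//B3LYP-D3(BJ)/def2-SVP gives a barrier, counted from the separated molecules, that is 4.1 kcal/mol higher, in electronic energy in the gas phase. The third brings in another functional: with B3LYP-D3(BJ)/def2-SVP as the reference, M06-2X/6-31G(d)//B3LYP-D3(BJ)/def2-SVP gives a barrier, counted from the separated molecules, that is 1.1 kcal/mol higher, in electronic energy in the gas phase. The fourth keeps that functional with another basis set: with B3LYP-D3(BJ)/def2-SVP as the reference, M06-2X/6-311+G(d,p)//B3LYP-D3(BJ)/def2-SVP gives a barrier, counted from the separated molecules, that is 2.8 kcal/mol higher, in electronic energy in the gas phase. The fifth is a further functional on the reference basis set: with B3LYP-D3(BJ)/def2-SVP as the reference, ωB97X-D/def2-SVP//B3LYP-D3(BJ)/def2-SVP gives a barrier, counted from the separated molecules, that is 2.2 kcal/mol higher, in electronic energy in the gas phase.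

Now the barriers themselves, in the same order of levels. The level of the optimisation gives a 6.6 kcal/mol barrier above the separated molecules, in electronic energy at B3LYP-D3(BJ)/def2-SVP in the gas phase. The first single-point level yields a 15.5 kcal/mol barrier above the separated molecules, in electronic energy at B3LYP/6-31G(d)//B3LYP-D3(BJ)/def2-SVP in the gas phase. The second assigns the step a 10.7 kcal/mol barrier above the separated molecules, in electronic energy at B3LYP-D3(BJ)/def2-TZVP//B3LYP-D3(BJ)/def2-SVP in the gas phase. The third comes out with a 7.7 kcal/mol barrier above the separated molecules, in electronic energy at M06-2X/6-31G(d)//B3LYP-D3(BJ)/def2-SVP in the gas phase. For the fourth, the step has a 9.4 kcal/mol barrier above the separated molecules, in electronic energy at M06-2X/6-311+G(d,p)//B3LYP-D3(BJ)/def2-SVP in the gas phase. The fifth arrives at an 8.8 kcal/mol barrier above the separated molecules, in electronic energy at ωB97X-D/def2-SVP//B3LYP-D3(BJ)/def2-SVP in the gas phase.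

The reaction energies take the same order of levels. The level of the optimisation gives a reaction energy of -42.6 kcal/mol between the separate, relaxed molecules of the two sides, in electronic energy at B3LYP-D3(BJ)/def2-SVP in the gas phase. The first single-point level yields a reaction energy of -34.4 kcal/mol between the separate, relaxed molecules of the two sides, in electronic energy at B3LYP/6-31G(d)//B3LYP-D3(BJ)/def2-SVP in the gas phase. The second assigns the step a reaction energy of -35.1 kcal/mol between the separate, relaxed molecules of the two sides, in electronic energy at B3LYP-D3(BJ)/def2-TZVP//B3LYP-D3(BJ)/def2-SVP in the gas phase. The third comes out with a reaction energy of -49.5 kcal/mol between the separate, relaxed molecules of the two sides, in electronic energy at M06-2X/6-31G(d)//B3LYP-D3(BJ)/def2-SVP in the gas phase. For the fourth, the step has a reaction energy of -46.1 kcal/mol between the separate, relaxed molecules of the two sides, in electronic energy at M06-2X/6-311+G(d,p)//B3LYP-D3(BJ)/def2-SVP in the gas phase. The fifth arrives at a reaction energy of -51.3 kcal/mol between the separate, relaxed molecules of the two sides, in electronic energy at ωB97X-D/def2-SVP//B3LYP-D3(BJ)/def2-SVP in the gas phase.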